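The bonds that have to be made and broken carry their atom labels in the reaction as drawn, `Fc1ccc([C:4]#[N+:2][O-:7])cc1.FC(F)(F)[C:8]#[CH:1]>>Fc1ccc(-[c:4]2[n:2][o:7][cH:1][c:8]2C(F)(F)F)cc1`. The step drawn here, read from left to right, is a 1,3-dipolar cycloaddition of a nitrile oxide to an alkyne. Two new bonds are made: C4-C8 forms between the carbon of the nitrile oxide and the alkyne carbon that bears the substituent, and O7-C1 forms between the oxygen of the nitrile oxide and the alkyne carbon that bears hydrogen. The drawing shows no bond broken outright. C4-N2 and C8-C1 are each drawn as a triple bond in the reactants, and each stands in the product as a bond of the new ring. The nitrile oxide is a chain of three atoms, C4, N2 and O7, with a formal positive charge on N2 and a formal negative charge on O7. C4 carries a benzene ring, and that ring has a fluorine para to C4. The alkyne has three carbons: C1 carries one hydrogen, and C8 carries the trifluoromethyl group. The product is an isoxazole, a five-membered ring that runs through C4, N2, O7, C1 and C8, and it has no formal charges. In this ring the fluorophenyl group on C4 and the trifluoromethyl group on C8 stand on neighbouring atoms, and the hydrogen on C1 stands next to the ring oxygen, O7. The zero of every barrier is the separated molecules; the structures are the gas-phase ones throughout, and a solvent model is laid on them in single-point calculations; the barriers told here are electronic energies, all at B3LYP-D3(BJ)/def2-SVP. For this step the calculation gives a barrier of 6.7 kcal/mol in the gas phase and of 8.8 kcal/mol in a conductor-like polarizable continuum model of acetonitrile, and the shift is +2.1 kcal/mol. Among the steps counted for the class, 285 in all, the shift of the barrier has +2.0 kcal/mol as its median and +1.1 kcal/mol to +2.9 kcal/mol as the span of eight in ten; this step belongs to those counted and lies within that span. Turning to a further step of this class, the class's rule gives that step's barrier in the conductor-like model of acetonitrile as the one in the gas phase plus 2.0 kcal/mol; the margin on that is 0.9 kcal/mol (so far does the span reach from its median); such a margin leaves the continuum model's own error aside. On the present step 6.7 kcal/mol plus 2.0 kcal/mol comes out at 8.7 kcal/mol; computed in the conductor-like model of acetonitrile, the barrier is 8.8 kcal/mol, so that 0.1 kcal/mol lies between the two, inside the margin; had nothing been added, 2.1 kcal/mol would lie between the two.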